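`C1CCC([C:8]([CH:10]=[C:2]=[O:1])=[O:4])C1.[CH2:9]=[O:6]>>C1CCC([C:8]2=[CH:10][C:2](=[O:1])[O:6][CH2:9][O:4]2)C1`

`FC(F)(F)[C:8]([CH:10]=[C:2]=[O:1])=[O:4].[CH2:9]=[O:6]>>FC(F)(F)[C:8]1=[CH:10][C:2](=[O:1])[O:6][CH2:9][O:4]1`

Read from left to right, both reactions drawn here are of one class: each is a [4+2] cycloaddition of an alpha-oxoketene with a carbonyl compound to a 1,3-dioxin-4-one.

The one change between the two structures is the group on C8: a cyclopentyl ring in the cyclopentyl member, a carbon bearing three fluorine atoms in the trifluoromethyl member. Everything else in the drawings is common to both reactions. Each alpha-oxoketene carries a ketone carbonyl, with C8 double-bonded to O4, and C8 is joined through C10 to the ketene unit, in which C10 is double-bonded to C2 and C2 to O1. The partner in both reactions is formaldehyde, with C9 double-bonded to O6. Two bonds form, O4-C9 and C2-O6, and none breaks as drawn. O4-C8 drops to a single bond, as do C10-C2 and C9-O6, while C8-C10 rises to a double bond. The changed group is attached to C8, an atom that forms no new bond; C8 stands next to O4, which gains one. Each product contains a six-membered ring. That ring runs through C8, C10, C2, O6, C9 and O4, with O1 outside it on C2 and the changed group outside it on C8.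

Both members' barriers are counted from the separated molecules; the numbers compared are electronic energies in the gas phase; a gap is called only where it is larger than 1.0 kcal/mol; no structure is optimised anew for either level: the geometries are those of B3LYP-D3(BJ)/def2-SVP.

At M06-2X/def2-TZVP the calculation gives 4.6 kcal/mol for the cyclopentyl member and 3.0 kcal/mol for the trifluoromethyl member, a gap of 1.6 kcal/mol with the trifluoromethyl member as the lower.

The cyclopentyl member comes to a barrier of 3.3 kcal/mol at ωB97M-V/def2-TZVP, the trifluoromethyl member to one of 2.3 kcal/mol: the two lie 1.0 kcal/mol apart, too close to call.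

Set against M06-2X/def2-TZVP, ωB97M-V/def2-TZVP moves the cyclopentyl member's barrier by -1.3 kcal/mol and the trifluoromethyl member's by -0.7 kcal/mol: the gap (the trifluoromethyl member's barrier less the cyclopentyl member's) goes from -1.6 kcal/mol to -1.0 kcal/mol and so moves by 0.6 kcal/mol.

For the 628 pairs counted in this class, which 377 reactions make up, by size, the median move is 1.3 kcal/mol for a barrier and 0.3 kcal/mol for a gap, and eight gaps of ten move by 0.6 kcal/mol or less; among the 302 pairs with a called gap at M06-2X/def2-TZVP the order is the same at ωB97M-V/def2-TZVP for 245, the other way round for none and too close to call for 57; this pair is one of those counted.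

When a further pair of the class is taken up, carry the gap over from M06-2X/def2-TZVP to ωB97M-V/def2-TZVP unchanged and allow 0.6 kcal/mol, which covers eight cases of ten; the barriers themselves move at least twice as far: 1.3 kcal/mol in the median against 0.3 kcal/mol; these numbers leave aside how near either level comes to the truth.

This pair's own move of the gap, 0.6 kcal/mol, lies within the 0.6 kcal/mol that covers eight cases of ten; and the order that is called at M06-2X/def2-TZVP cannot be called at ωB97M-V/def2-TZVP.

How often such an estimate holds was counted on some computed cases of the class; for further cases it may hold less often.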